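What could the forecaster see, and what was hidden? It had the drawn structures: the aldehyde `C[CH:7]=[O:8]`, the second reactant `C=[C:1](C)[NH:6]N`, and the one product `C=[C:1](C)[O:8][CH:7](C)[NH:6]N`. It also had the bonds that change. N6-C7 forms, C1-O8 forms, N6-C1 breaks, and C7-O8 drops to a single bond. The reacting atoms make a ring of four atoms at the saddle point. No energy, no length and no bond order of the calculation was in view.

What has to be known for a barrier? The forecaster reasoned that a four-membered ring of this kind would be an unfavourable arrangement electronically. It expected the hard part to be the attack of O8 on the vinylic carbon C1, a carbon that it thought to be poor at taking up an incoming oxygen. The forecaster argued that the gas phase would give no support to separated charge. It judged that counting from separate reactants should take something off the figure for related four-centre exchanges, and it guessed a value near the bottom of that range.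

What has to be known for the lengths? The forecaster thought N6 a good nucleophile and C7 a good electrophile, so it expected N6-C7 to be close to a finished single bond at the saddle point. It expected N6-C1 to be clearly stretched from its reactant value.

And the look of the transition state? The forecaster reasoned that the overall energy change should be small, so that neither side would dominate. It inferred from one bond made and one partly broken that the transition state would be central.

The RGD1 data set gives the saddle point and the energies: electronic energies at B3LYP-D3/TZVP in the gas phase, each side as the set optimised it, each molecule on its own. Ours, on the set's geometries, are the bond orders (Wiberg, IAO basis) and the IAO charges, at B3LYP-D3(BJ)/def2-SVP. The set assigned the saddle point to this reaction with a trained classifier, and it reports no path followed from it at a DFT level.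

The geometry is the place to begin. For the new bond to nitrogen the optimised saddle point has an N6-C7 distance of 1.57 Å at the transition state. The forecast of 1.56 Å for N6-C7 was 0.01 Å too short, which counts as a hit. How long is the bond that has to break? The same structure shows an N6-C1 distance of 1.59 Å. On that distance, the forecast of 1.90 Å for N6-C1 was 0.31 Å too long. The remaining new contact in the ring is a C1-O8 distance of 1.64 Å.

A length alone does not tell how much bonding there is, and the bond orders speak to that. The analysis finds N6-C7 with a bond order of 0.83 and N6-C1 with a bond order of 0.81. Next to them stand C1-O8 with a bond order of 0.64 and C7-O8 with a bond order of 1.05.

How far has each bond come between the reactant picture and the product picture? Here N6-C7 has made 81% of its change in bond order at the transition state, and C1-O8 has made 62% of its change in bond order. For the breaking bond, N6-C1 has made 29% of its change in bond order. N6-C7 is further along than N6-C1 at the transition state, and at the transition state, C1-O8 is further along than N6-C1. Across the set, the three forming and breaking bonds have made 57% of their change in bond order on average at the transition state. The same analysis yields a synchronicity of 0.75 at the transition state. Regarding the position of the saddle point between the two sides, the blind forecast that the transition state would be central holds: the transition state is central.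

What does the whole step release or cost? The data set has a reaction energy that comes to -9.0 kcal/mol. For the back reaction there is a reverse barrier of 77.7 kcal/mol above the product. How high is the forward climb? The calculation gives a barrier above the separate reactants that comes to 68.6 kcal/mol. The blind forecast of 52.0 kcal/mol for the barrier was 16.6 kcal/mol too low.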